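`C[Si](C)(C)[N:7]=[N+:1]=[N-:9].N#C[C:8](C#N)=[CH2:5]`

Student: How does the azide here join the alkene, and how high is the way across?

Tutor: Start with the bonds. Two have to be made, N7-C8 and N9-C5, and the reaction as drawn shows where they go: `C[Si](C)(C)[N:7]=[N+:1]=[N-:9].N#C[C:8](C#N)=[CH2:5]>>C[Si](C)(C)[N:7]1[N:1]=[N:9][CH2:5][C:8]1(C#N)C#N`. No bond is drawn as broken outright. Instead, N7-N1 drops to a single bond, and C8-C5 drops to a single bond.

Now read the two partners atom by atom. In the azide `C[Si](C)(C)[N:7]=[N+:1]=[N-:9]`, N7 carries the silicon with its three methyl groups, N1 is the middle nitrogen with the formal positive charge, and N9 is the far end with the formal negative charge. In the alkene `[CH2:5]=[C:8](C#N)C#N`, C8 carries both cyano groups and C5 is the methylene end.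

On the right, the two ends of the azide chain are tied to the two alkene carbons: N7 to C8 and N9 to C5. The product `C[Si](C)(C)[N:7]1[N:1]=[N:9][CH2:5][C:8]1(C#N)C#N` holds a five-membered ring, running N7, N1, N9, C5, C8 and back to N7. The silicon group stays on N7, both cyano groups stay on C8, and N1 and N9 are drawn with a double bond between them in the ring.

As drawn, from left to right, this step is a 1,3-dipolar cycloaddition of an azide to an alkene.

Before we follow the path, two conventions. Energies are given in electronic energy at B3LYP-D3(BJ)/def2-SVP in the gas phase and a barrier is counted from the complex of the two partners, unless something else is named. The bond orders are of Wiberg's kind, in the IAO basis.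

The atoms to watch along the path are the pairs of the two new bonds, N7 with C8 and N9 with C5. At 26% of the stretch of the path in which the bonds change, the electronic energy at B3LYP-D3(BJ)/def2-SVP in the gas phase is 14.2 kcal/mol above the complex of the two partners, with N7-C8 at 2.41 Å (bond order 0.11), N9-C5 at 2.15 Å (0.23).

Where does the transition state lie? The transition state is reached at 49% of the stretch of the path in which the bonds change. Its reacting atoms, N7, N1, N9, C5 and C8, form a ring of five atoms.

How high does that transition state stand? The climb to it comes out as a barrier of 20.1 kcal/mol at B3LYP-D3(BJ)/def2-SVP in the gas phase, in electronic energy, above the complex of the two partners. Beside it stands a barrier of 23.9 kcal/mol at ωB97M-V/def2-TZVP//B3LYP-D3(BJ)/def2-SVP in the gas phase, in electronic energy, above the complex of the two partners.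

How far have N7-C8 and N9-C5 come at the transition state, taken as a pair? Early or late is judged here by the bond orders: on average the two forming bonds have come 42% of their way at the transition state (early under 40%, late over 60%), which makes it central; the place on the way, in per cent of the stretch, is a second measure. Along the path the bonds change in one stage.

Stay with N7-C8 and N9-C5 for one more point on the path. At 50% of the stretch of the path in which the bonds change, the electronic energy at B3LYP-D3(BJ)/def2-SVP in the gas phase is 20.0 kcal/mol above the complex of the two partners, with N7-C8 at 2.22 Å (bond order 0.29), N9-C5 at 1.82 Å (0.58). At 50% of that stretch the path is not yet at its end: the energy there lies 25.6 kcal/mol above the minimum at the product end of the path. For the step as drawn the calculation gives a reaction energy of -5.6 kcal/mol at B3LYP-D3(BJ)/def2-SVP in the gas phase, in electronic energy, between the minima at the two ends of the path.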